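In the reaction `CO/[C:9](=[N:5]\C)[N-:2][N+:3]#[C:6]c1ccc(C(F)(F)F)cc1>>CO[c:9]1[n:5](C)[c:6](-c2ccc(C(F)(F)F)cc2)[n:3][n:2]1`, three groups sit on or next to the reacting atoms: a methoxy group on C9, a methyl group on N5, and on C6 a phenyl ring that carries a trifluoromethyl group para to C6.

The step drawn here, read from left to right, is a ring closure of an N-imidoyl nitrile imine to a 4H-1,2,4-triazole.

The reactant is an open chain of five atoms, read from N5 through C9, N2 and N3 to C6. Two of these atoms bear formal charges: minus on N2 and plus on N3. N2 has two neighbours, C9 and N3, and carries no substituent; N3 has two neighbours, N2 and C6, and also carries no substituent. N5 is the imine nitrogen of the chain, joined to C9 by a double bond, and C9 is the carbon that stands between N5 and N2. C6 stands at the other end of the chain, joined to N3 by a triple bond.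

One bond forms, C6-N5, and it joins the two ends of the chain. C9-N5 drops to a single bond, and N2-C9 rises to a double bond. C6-N3, a triple bond in the reactant, is a double bond in the Kekulé drawing of the product. The product holds a new five-membered triazole ring, in which N5 bears its methyl group between C9 and C6, and the formal charges on N2 and N3 are gone.

The class here is one where one molecule passes through the saddle point; the barriers stand above the reactant at its lowest located minimum, and B3LYP-D3(BJ)/def2-SVP supplied energies, geometries and harmonic frequencies, for an ideal gas at 298.15 K and 1 atm.

Three terms lead from the electronic barrier to the free energy of activation: zero-point energy, thermal enthalpy, and minus the temperature times the entropy, each as a change.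

This step has an electronic barrier of 5.4 kcal/mol; in free energy it stands at 6.0 kcal/mol: a correction of +0.6 kcal/mol.

+1.5 kcal/mol is the entropy term by itself: translation and nearly all rotation of the single molecule carry through to the saddle point unchanged.

A median correction of +0.6 kcal/mol comes from 65 counted steps of the class; the range 0.0 kcal/mol to +1.2 kcal/mol covers four of five; the step told here lies inside that range.

On a further step of the class add 0.6 kcal/mol to the electronic barrier and keep a margin of 0.6 kcal/mol: that held in at least four of five counted steps.

Here: 5.4 kcal/mol plus 0.6 kcal/mol makes 6.0 kcal/mol, against 6.0 kcal/mol computed: 0.0 kcal/mol apart, inside the margin.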